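`N#C[C:5](C#N)=[CH:9][CH2:7][N:1]=[N+:3]=[N-:4]`

Student: What happens to this rearrangement when the two cyano groups on C5 are replaced by two ethyl groups?

Tutor: How high is the barrier with each pair of groups, and what differs at each transition state? Start from the drawings, the cyano member `N#C[C:5](C#N)=[CH:9][CH2:7][N:1]=[N+:3]=[N-:4]>>N#C[C:5](C#N)([CH:9]=[CH2:7])[N:4]=[N+:3]=[N-:1]` and the ethyl member `CC[C:5](CC)=[CH:9][CH2:7][N:1]=[N+:3]=[N-:4]>>CC[C:5](CC)([CH:9]=[CH2:7])[N:4]=[N+:3]=[N-:1]`. In both, N1 sits on C7, C7 is joined to C9, and C9 is double-bonded to C5. In the step, N4-C5 forms and N1-C7 breaks, so the three nitrogens end up on the opposite end of the three-carbon stretch. C7-C9 rises to a double bond and C9-C5 drops to a single bond.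

The change sits directly on C5, an atom that gains a bond. That leaves two open questions. What does the swap do to the barrier? And does it reach only the forming bond on C5, or also the breaking bond at the other end of the stretch?

Take the barrier to begin with. Barriers are counted from the reactant at its lowest located minimum; unless something else is named they are given in electronic energy, in the gas phase, at ωB97M-V/def2-TZVP//B3LYP-D3(BJ)/def2-SVP. In the calculation, going from the cyano member to the ethyl member lowers the barrier in electronic energy above the reactant at its lowest located minimum at ωB97M-V/def2-TZVP//B3LYP-D3(BJ)/def2-SVP in the gas phase by 10.2 kcal/mol, from 35.2 kcal/mol to 25.0 kcal/mol.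

Now look at each transition state. The bond orders are of Wiberg's kind, in the IAO basis, at B3LYP-D3(BJ)/def2-SVP. The two groups stand on C5. The bond to ask about next is N4-C5. How far has it come? As computed, the share of its change in bond order that N4-C5 has made at the transition state of the ethyl member, 32%, is smaller than that at the transition state of the cyano member, 40%. The same question goes to the breaking bond, N1-C7. For this bond, the share of its change in bond order that N1-C7 has made at the transition state of the cyano member, 74%, is larger than that at the transition state of the ethyl member, 64%. Within the ethyl member, at the transition state of the ethyl member, N1-C7 is further along than N4-C5.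

Now take the two bonds as a pair. Across them, the mean share of their change in bond order that the two forming and breaking bonds have made at the transition state of the ethyl member, 48%, is smaller than that at the transition state of the cyano member, 57%. How evenly do they change? Here the synchronicity at the transition state of the cyano member, 0.70, and that at the transition state of the ethyl member, 0.67, are about the same. As for the place on the path, the transition state is central in both members.

Where does each step end? At the products, the reaction energy in electronic energy between the separate, relaxed molecules of the two sides at ωB97M-V/def2-TZVP//B3LYP-D3(BJ)/def2-SVP in the gas phase for the ethyl member, -1.7 kcal/mol, is lower than that for the cyano member, 11.2 kcal/mol. A second pair of barriers comes from the same calculation: the barrier in electronic energy above the reactant at its lowest located minimum at B3LYP-D3(BJ)/def2-SVP in the gas phase for the cyano member, 32.3 kcal/mol, is higher than that for the ethyl member, 23.0 kcal/mol.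

Does the barrier go along with the share of its change in bond order that N1-C7 has made at the transition state?

In this pair the lower barrier in electronic energy above the reactant at its lowest located minimum at ωB97M-V/def2-TZVP//B3LYP-D3(BJ)/def2-SVP in the gas phase goes with the smaller share of its change in bond order that N1-C7 has made at the transition state.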